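`COC(=O)C[C:5]1=[C:2](Cl)[C:9](=[O:4])[C:10](=[O:6])[O:1]1>>COC(=O)C[C:5]([C:2](Cl)=[C:9]=[O:4])=[O:1].[C-:10]#[O+:6]`

`CC(C)[C:5]1=[C:2](Cl)[C:9](=[O:4])[C:10](=[O:6])[O:1]1>>CC(C)[C:5]([C:2](Cl)=[C:9]=[O:4])=[O:1].[C-:10]#[O+:6]`

The two reactions shown share their class: either one, taken from left to right as drawn, is a loss of carbon monoxide from a furan-2,3-dione to an alpha-oxoketene.

The single change between the two structures is the group on C5: (methoxycarbonyl)methyl in the (methoxycarbonyl)methyl member, isopropyl in the isopropyl member. Each left-hand side is one molecule, a five-membered ring with one ring oxygen and two neighbouring carbonyl carbons. Each right-hand side is two molecules, an alpha-oxoketene and carbon monoxide. In both members, O1-C10 and C10-C9 break: the ring is gone, and C10 stands apart with O6. C10-O6, a double bond on the left, is the triple bond of carbon monoxide on the right. O1, a ring oxygen with two single bonds on the left, is a ketone oxygen on the right: O1-C5 rises to a double bond. C2-C5 drops to a single bond. C9-C2 rises to a double bond, and C9 is now the central carbon of the ketene. The changed group sits directly on C5, an atom whose bonds change, on both sides. On the left, C5 is the ring carbon between O1 and C2. On the right, C5 is the ketone carbon bonded to C2.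

Right-hand side less left-hand side, taken between the separate, relaxed molecules of the two sides: that is either member's reaction energy; the reaction energies compared are electronic ones, from the single level B3LYP-D3(BJ)/def2-SVP; in the solvent model no structure is relaxed again: reactants and products stand as optimised in the gas phase; lower means further towards the negative; at 1.0 kcal/mol or less apart, two reaction energies are too close to call.

Taken in the gas phase, the reaction energy is 24.3 kcal/mol in the (methoxycarbonyl)methyl member's case and 25.3 kcal/mol in the isopropyl member's; the two differ by 1.0 kcal/mol: too close to call.

The (methoxycarbonyl)methyl member has a reaction energy of 26.2 kcal/mol in a conductor-like polarizable continuum model of acetonitrile, the isopropyl member one of 27.6 kcal/mol: a difference of 1.4 kcal/mol, and the (methoxycarbonyl)methyl member lies lower.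

The difference, the isopropyl member's reaction energy less the (methoxycarbonyl)methyl member's, is itself a reaction energy: that of a formal exchange, the isopropyl member's reaction run forwards and the (methoxycarbonyl)methyl member's run backwards.

The step from the gas phase to the conductor-like model of acetonitrile changes the reaction energy of the (methoxycarbonyl)methyl member by +1.9 kcal/mol and that of the isopropyl member by +2.3 kcal/mol; the difference was +1.0 kcal/mol and becomes +1.4 kcal/mol: a change of 0.4 kcal/mol.

From 235 reactions of this class 341 pairs were formed and counted: a pair's difference changes by a median of 0.4 kcal/mol, against 1.7 kcal/mol for a reaction energy alone, both as sizes; in eight pairs out of ten the change is 1.0 kcal/mol or less; for the 196 pairs that can be ranked in the gas phase, the ranking in the conductor-like model of acetonitrile is the same in 185, reversed in 1 and too close to call in 10; this pair was itself counted.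

In the case of one more pair from this class, the difference in the gas phase serves as the estimate in the conductor-like model of acetonitrile, to within 1.0 kcal/mol eight times out of ten; the ranking is kept in 185 of 196 ranked pairs; the 0.4 kcal/mol of a difference compares with 1.7 kcal/mol for a reaction energy on its own: at least double; agreement between the two settings is counted; the accuracy of the continuum model is a separate matter.

This pair: a change of 0.4 kcal/mol in the difference, within the 1.0 kcal/mol that covers eight pairs in ten; no ranking can be given in the gas phase; in the conductor-like model of acetonitrile the (methoxycarbonyl)methyl member is the lower.

How often such an estimate holds was counted on some computed cases of the class; for further cases it may hold less often.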